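Notes to self on the boat path of this rearrangement. The forecaster thought of a sigmatropic shift of the Claisen kind as soon as it saw the structures. Here is the step as drawn, with labels: `CO[C:3](=[CH2:1])[O:8][CH2:4]/[CH:2]=[CH:6]/C1OCCO1>>CO[C:3]([CH2:1][C@@H:6](C1OCCO1)[CH:2]=[CH2:4])=[O:8]`.

What can be read off the drawing. C3 carries a methoxy group, the methylene end C1 and the oxygen O8. O8 is tied to the methylene C4, and C4 is tied to C2. C6 bears the dioxolane ring, a ring of five atoms as drawn. C1-C6 forms. O8-C4 breaks. C3-O8 rises to a double bond, and this gives the ester carbonyl of the product. C4-C2 rises to a double bond as well, the new terminal alkene. C1-C3 drops to a single bond, and C2-C6 drops to a single bond. The reacting atoms make a ring of six atoms at the transition state, and the shape treated here is the boat.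

Now the forecast, made from the structures alone. The forecaster reasoned that the methoxy group on the ketene acetal carbon would push electron density into the neighbouring double bond. It reasoned that this should make the methylene end more nucleophilic and should weaken the allylic carbon-oxygen bond. The barrier was therefore expected to come out under that of an allyl vinyl ether without such a group. The forecaster argued that the boat would stack the two pi systems eclipsed, and that this would put some of the cost back on. The forecaster assumed that the dioxolane group would resist bond making at its carbon a little, without a change of mechanism. For the geometry it pictured a dissociative saddle point. The breaking carbon-oxygen bond should already be stretched there, while the new carbon-carbon bond should still be long. The forecaster judged that trading an allylic carbon-oxygen single bond for a carbonyl group would release a lot of energy. With that and the long forming bond, the transition state was expected to lie early, nearer the reactant than the product.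

On to the optimised saddle point, geometry first. It is a true saddle point with a single imaginary frequency of 396i cm-1. The bond being made starts as a gap, and the structure shows a C1-C6 distance of 2.55 Å at the transition state; it ends as a C1-C6 distance of 1.55 Å at the product end of the path. On that gap, the blind forecast of 2.35 Å for C1-C6 at the transition state was 0.20 Å too short. The other bond to look at is the one being given up. It begins with an O8-C4 distance of 1.42 Å at the reactant end of the path, and the saddle point has an O8-C4 distance of 1.90 Å at the transition state. The forecast of 1.95 Å for O8-C4 was 0.05 Å too long, which counts as a hit.

How is the motion over the top shared out between the two? In the calculation, of the stretching of the two forming and breaking bonds in the imaginary mode, O8-C4 makes up 64%, and of the stretching of the two forming and breaking bonds in the imaginary mode, C1-C6 makes up 36%.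

Next, how far each bond has come. A note on definitions: the bond orders are of Wiberg's kind, in the IAO basis and the charges are IAO charges, at B3LYP-D3(BJ)/def2-SVP. The two bonds that matter come out as C1-C6 with a bond order of 0.23 at the transition state and O8-C4 with a bond order of 0.45. The four bonds that only shift order are worth writing down too. On the ketene acetal side the computed values are C1-C3 with a bond order of 1.49 and C3-O8 with a bond order of 1.34. On the allyl side they are C2-C6 with a bond order of 1.57 and C4-C2 with a bond order of 1.35. Expressed as progress, C1-C6 stands at 24% of its change in bond order, and O8-C4 stands at 52% of its change in bond order. As for the sequence, along the path O8-C4 changes before C1-C6, and the path runs in one stage. For both bonds, on average the two forming and breaking bonds stand at 38% of their change in bond order at the transition state. Concerning the place of the saddle point on the path, the blind forecast that the transition state would be early holds: the saddle point is early.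

Energies last. Convention for these notes: the level is M06-2X/def2-TZVP//B3LYP-D3(BJ)/def2-SVP in the gas phase and the energies are given in electronic energy, unless something else is named; a barrier is counted from the minimum at the reactant end of the path. The whole step comes with a -34.8 kcal/mol reaction energy in electronic energy between the minima at the two ends of the path at M06-2X/def2-TZVP//B3LYP-D3(BJ)/def2-SVP in the gas phase. The climb to the boat saddle point is a barrier in electronic energy above the minimum at the reactant end of the path at M06-2X/def2-TZVP//B3LYP-D3(BJ)/def2-SVP in the gas phase that comes to 27.0 kcal/mol. For this climb, the blind forecast of 27.0 kcal/mol for the barrier in electronic energy above the minimum at the reactant end of the path at M06-2X/def2-TZVP//B3LYP-D3(BJ)/def2-SVP in the gas phase was exactly right, which counts as a hit.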